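Notes to self on the amine plus aldehyde step. What the forecaster could see: the two drawn reactants, the product, the bonds that change, and the level and medium asked for. What it had no access to: any calculated length, bond order or energy. The whole reaction is `C[NH:9]C[CH:8]=[O:5].C[CH:7]=O>>C[C:7](=O)[N:9](C)C[CH2:8][OH:5]`. To fix names, partner A is `C[CH:7]=O`, which bears H7 and C7, and partner B is `C[NH:9]C[CH:8]=[O:5]`, which bears O5, H9, C8 and N9.

Reading the drawings only. N9 carries H9 and a methyl group, and a methylene group links N9 to the aldehyde carbon C8. Three bonds form: N9-C7 forms, C8-H7 forms and O5-H9 forms. Two bonds break: C7-H7 breaks and N9-H9 breaks. C8-O5 drops to a single bond. C7 ends up as an amide carbon and C8 as an alcohol carbon. The reacting atoms make a ring of six atoms at the saddle point.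

Now the forecast, in short. The forecaster reasoned that N9 attacks C7 as the nucleophile, that H7 leaves C7 for C8 as a hydride, and that H9 goes to O5 as a proton. The forecaster pictured a tight arrangement with many bonds changing in one motion, so it expected a barrier above that of ordinary addition steps. The forecaster argued that positive character at C7 would have to develop ahead of the hydride's departure (a mistaken premise, since it is a build-up of electron density on the attacked carbonyl group that helps a hydride leave), so the attack of N9 should have come a good way by the saddle point. It therefore expected an N9-C7 distance between a contact distance and the final amide bond. The proton on its way to O5 was expected to sit roughly midway. With the new bond partly made and both hydrogens still in flight, the forecaster judged that the saddle point would be central.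

On to the optimised structure, bond by bond. For the nitrogen attack the saddle point has N9-C7 at 1.61 Å at the transition state, against N9-C7 at 1.38 Å at the product end of the path. The blind forecast of 1.55 Å for N9-C7 at the transition state is 0.06 Å shorter than the calculated value and counts as a hit. The proton side comes next: the geometry shows O5-H9 at 1.85 Å and N9-H9 at 1.06 Å. On this contact, the forecast of 1.25 Å for O5-H9 is 0.60 Å shorter than the calculated value. The hydride sits with C7-H7 at 1.62 Å and C8-H7 at 1.30 Å.

How far has each bond come? A convention before that: by bond order is meant the Wiberg bond order in the IAO basis, by charge the IAO charge, at B3LYP-D3(BJ)/def2-SVP. On the hydride side, C7-H7 has made 71% of its change in bond order at the transition state, and C8-H7 has made 62% of its change in bond order. For the nitrogen-carbon bond, N9-C7 has made 60% of its change in bond order. For the proton pair, N9-H9 has made 17% of its change in bond order, and O5-H9 has made 12% of its change in bond order. Over the whole set, the several forming and breaking bonds have made 44% of their change in bond order on average. As to where the saddle point lies, the blind forecast that the transition state would be central holds: the transition state is central.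

Energies to finish, and their convention: the level is ωB97M-V/def2-TZVP//B3LYP-D3(BJ)/def2-SVP in the gas phase and the energies are given in electronic energy, unless something else is named; a barrier is counted from the complex of the two partners. The product side comes with a -26.3 kcal/mol reaction energy in electronic energy between the minima at the two ends of the path at ωB97M-V/def2-TZVP//B3LYP-D3(BJ)/def2-SVP in the gas phase. The climb is a barrier in electronic energy above the complex of the two partners at ωB97M-V/def2-TZVP//B3LYP-D3(BJ)/def2-SVP in the gas phase that comes to 43.4 kcal/mol. The blind forecast of 44.0 kcal/mol for the barrier in electronic energy above the complex of the two partners at ωB97M-V/def2-TZVP//B3LYP-D3(BJ)/def2-SVP in the gas phase lies 0.6 kcal/mol over the calculated value and counts as a hit.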